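Ethoxycarbonyl member: `CCOC(=O)C[CH2:4][C@H:6](C)[O:8][C:5](SC)=[S:7]>>CCOC(=O)C/[CH:4]=[CH:6]\C.CS[C:5](=[O:8])[SH:7]`

Acetoxymethyl member: `CS[C:5](=[S:7])[O:8][C@@H:6](C)[CH2:4]CCOC(C)=O>>CS[C:5]([SH:7])=[O:8].CC(=O)OCC/[CH:4]=[CH:6]\C`

One class holds both reactions shown: taken from left to right as drawn, either one is a Chugaev elimination.

The single change between the two structures: the ethoxycarbonyl member carries an ethoxycarbonyl group where the acetoxymethyl member carries an acetoxymethyl group. Left-hand side of each reaction, one molecule: C6 bears O8, O8 is bonded to C5, C5 is double-bonded to S7 and bears a methylthio group, and C4, bonded to C6, carries H4. Right-hand side, two molecules: an alkene with C4 and C6 as its double-bond carbons, and a small sulfur compound in which C5 bears O8, the methylthio group and S7, with the former H4 on S7. For both reactions, the H4-S7 bond forms. C4-C6 rises to a double bond, and so does O8-C5. The H4-C4 and C6-O8 bonds break, and C5-S7 drops to a single bond. The changed group sits on the methylene carbon bonded to C4, so on the left-hand side one methylene stands between the group and C4. It is on no atom whose bonds change, but on a neighbour of one. On the right-hand side, that methylene is bonded to the alkene carbon C4.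

The structures of reactants and products were optimised once, at B3LYP-D3(BJ)/def2-SVP, and both levels use them; either member's reaction energy is a difference between the separate, relaxed molecules of the two sides: right-hand side less left-hand side; what is compared throughout is the electronic reaction energy in the gas phase; lower means more negative or less positive, and a lower member is named only where the two differ by more than 1.0 kcal/mol.

For the reaction energy at M06-2X/def2-TZVP the calculation returns 17.7 kcal/mol for the ethoxycarbonyl member and 16.0 kcal/mol for the acetoxymethyl member; the difference comes to 1.7 kcal/mol, and the lower value belongs to the acetoxymethyl member.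

At ωB97M-V/def2-TZVP, 17.3 kcal/mol is computed as the reaction energy of the ethoxycarbonyl member, 15.2 kcal/mol as that of the acetoxymethyl member; the acetoxymethyl member's reaction energy is the lower of the two, by 2.1 kcal/mol.

Subtracting the ethoxycarbonyl member's reaction energy from the acetoxymethyl member's gives the energy of a formal exchange: the acetoxymethyl member's reaction forwards, the ethoxycarbonyl member's backwards.

Between M06-2X/def2-TZVP and ωB97M-V/def2-TZVP the shifts in reaction energy are -0.4 kcal/mol for the ethoxycarbonyl member, -0.8 kcal/mol for the acetoxymethyl member: the difference goes from -1.7 kcal/mol to -2.1 kcal/mol, a change of 0.4 kcal/mol.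

The count for this class covers 123 pairs built from 139 reactions: the median shift of a reaction energy is 0.8 kcal/mol in size, the median change of a difference 0.2 kcal/mol; eight in ten differences change by 0.5 kcal/mol or less; ranking is possible at M06-2X/def2-TZVP for 95 pairs: at ωB97M-V/def2-TZVP the ranking comes out the same in 88, opposite in none, too close to call in 7; the pairs counted for the class include this pair.

In the case of one more pair from this class, the difference at M06-2X/def2-TZVP serves as the estimate at ωB97M-V/def2-TZVP, to within 0.5 kcal/mol eight times out of ten; of the 95 ranked pairs the ranking survives in 88; for a single reaction energy the median shift is 0.8 kcal/mol: at least twice a difference's 0.2 kcal/mol; the 0.5 kcal/mol reflects how the differences scatter, not how accurate either level is.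

This pair: a change of 0.4 kcal/mol in the difference, within the 0.5 kcal/mol that covers eight pairs in ten; the ranking is the same both times: the acetoxymethyl member lies lower at M06-2X/def2-TZVP and at ωB97M-V/def2-TZVP.

How often such an estimate holds was counted on some computed cases of the class; for further cases it may hold less often.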